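Notes to self, structures in front of me: `[CH:3]#[N+:5][CH2-:2].COC(=O)OC[C:7]#[CH:8]>>COC(=O)OC[C:7]1=[CH:8][CH2:2][N:5]=[CH:3]1`.

Start with what sits on the reacting atoms. C3 bears one hydrogen and is otherwise bonded to N5 alone. C2 is a methylene end with two hydrogens and N5 as its neighbour. N5 carries no substituent beyond these two carbons. It has a formal plus charge, and C2 next to it has a formal minus charge. On the other molecule, C8 is the terminal alkyne carbon and bears one hydrogen. C7 carries the whole substituent: a methylene group, then an oxygen, then the carbonyl carbon of a methyl carbonate group. That oxygen stands two bonds from C7, and the carbonyl carbon stands three bonds from it.

The step drawn here, read from left to right, is a 1,3-dipolar cycloaddition of a nitrile ylide to an alkyne.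

Now the bookkeeping, read off the drawing. Two bonds form: C3-C7 and C2-C8. Each end of the ylide goes to one alkyne carbon, C3 to the substituted carbon C7 and C2 to the terminal carbon C8. No bond is drawn as breaking. C7-C8 is a triple bond in the alkyne and a double bond in the product. N5 is drawn with a triple bond to C3 in the ylide and a double bond to C3 in the product, and the two formal charges are gone from the drawing of the product.

The product has a ring of five atoms, in the order C7, C8, C2, N5, C3 and back to C7. Its two double bonds are the one between C7 and C8 and the one between N5 and C3. C2 is now a saturated methylene group between N5 and C8. C3 and C8 each keep their one hydrogen, and C2 keeps its two. The methyl carbonate chain stays on C7, which is now a ring carbon with C3 and C8 as ring neighbours. None of the bonds in that chain changes in the drawing.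

A bond's progress is the share made of its change in Wiberg bond order from end to end of the path; the energies, electronic, in the gas phase, at B3LYP-D3(BJ)/def2-SVP, count from the complex of the two partners. This step's barrier is 7.7 kcal/mol and its reaction energy -90.3 kcal/mol. At the saddle point C3-C7 measures 2.47 Å (bond order 0.20) and C2-C8 measures 2.42 Å (bond order 0.23). There the two forming bonds have come 19% of their way on the mean; in its class, 207 steps computed alike, the median is 19% and eight of ten lie between 16% and 20%: this step lies at that median. Halved at the median of their reaction energies, -86.8 kcal/mol, these steps show a median of 18% at the saddle points of the more downhill half and of 19% in the other half: within a point of each other: in this class the two halves do not part; this step is of the more downhill half. Beside two other classes computed alike, from the most downhill on, each with its median reaction energy and the median of how far the bonds have come at its saddle points: this step's own class, 207 steps: -86.8 kcal/mol, 19%; 153 steps of the kind a hetero-Diels-Alder reaction of a heterodiene with an alkene: -28.7 kcal/mol, 36%; 60 steps of the kind a loss of carbon dioxide from a 4-alkylidene beta-lactone to an allene: -3.3 kcal/mol, 61%. On a next step of this step's class allow for 3 points to either side of the class's median: eight of ten or more of its steps lie within that.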